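`CS[C:3]1=[C:6](C)[C@H:1]2[O:5][C:8](=O)[C@:11]1(C(F)(F)F)[CH:4]=[CH:2]2`

C11-C8 and C1-O5 are the two bonds that have to break in `CS[C:3]1=[C:6](C)[C@H:1]2[O:5][C:8](=O)[C@:11]1(C(F)(F)F)[CH:4]=[CH:2]2>>O=[C:8]=[O:5].CS[c:3]1[c:11](C(F)(F)F)[cH:4][cH:2][cH:1][c:6]1C`. The step drawn here, read from left to right, is a retro-Diels-Alder loss of carbon dioxide from the bicyclic adduct of a 2-pyrone and an alkyne. The left side is one molecule, with C1 and C11 as its two bridgeheads. Three bridges link these atoms. The first runs through C6 and C3, which share a double bond. The second runs through C2 and C4, which share a second double bond. The third is the ring ester: O5 is bonded to C1, C8 is bonded to C11, and C8 also carries a carbonyl oxygen. C1 carries one hydrogen, and C11 carries a trifluoromethyl group. C3 bears a methylthio group, C6 bears a methyl group, and C2 and C4 carry one hydrogen each. Every pair of atoms joined on the right is already joined on the left: the step makes no new bond between atoms that start apart. With C11-C8 and C1-O5 gone, the O5-C8 bridge comes away as carbon dioxide, and O5-C8 rises to a double bond. C8 then has an oxygen on each side. C1 and C11, with four neighbours each on the left, have three each on the right. The carbons C1, C6, C3, C11, C4 and C2 stand in a benzene ring on the right. C11-C4, C11-C3, C2-C1 and C1-C6, drawn single on the left, are ring bonds of that benzene, and C3-C6 and C4-C2, drawn double on the left, are ring bonds of it too. The right side is two molecules: carbon dioxide and an arene with three groups on neighbouring carbons. Reaction energies are differences between the separate, relaxed molecules of the two sides; the geometries come from B3LYP-D3(BJ)/def2-SVP and stay the same at both levels; the comparison is of electronic energies in the gas phase. From B3LYP-D3(BJ)/def2-SVP to B3LYP-D3(BJ)/def2-TZVP this step's reaction energy goes from -45.4 kcal/mol to -51.9 kcal/mol: a shift of -6.5 kcal/mol. Among the 367 steps counted for this class, the median shift is -5.2 kcal/mol and eight of ten fall between -6.1 kcal/mol and -4.8 kcal/mol; this step, one of those counted, lies under that span. For a further step in this class, take 5.2 kcal/mol off the value at B3LYP-D3(BJ)/def2-SVP, and the result estimates its reaction energy at B3LYP-D3(BJ)/def2-TZVP; the margin is 0.9 kcal/mol, that span's farthest reach from its median; it is the shift's spread that the margin measures: how near either level comes to the true value is another matter. Applied to this step, the rule turns -45.4 kcal/mol into -50.6 kcal/mol (less 5.2 kcal/mol), where B3LYP-D3(BJ)/def2-TZVP gives -51.9 kcal/mol, a gap of 1.3 kcal/mol, outside the margin. With the geometries unchanged, a better level, ωB97M-V/def2-TZVP, gives this step a reaction energy of -42.3 kcal/mol.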